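`C[N:4]1[C:5](=[O:7])[C:2](=[O:8])[C:1](Cl)=[C:3]1Oc1ccccc1`

What does the group on C3 do to the barrier of the step `C[N:4]1[C:5](=[O:7])[C:2](=[O:8])[C:1](Cl)=[C:3]1Oc1ccccc1>>C/[N:4]=[C:3](\Oc1ccccc1)[C:1](Cl)=[C:2]=[O:8].[C-:5]#[O+:7]` when phenoxy is exchanged for pentafluorophenyl, as in `C[N:4]1[C:5](=[O:7])[C:2](=O)[C:1](Cl)=[C:3]1c1c(F)c(F)c(F)c(F)c1F>>C/[N:4]=[C:3](\c1c(F)c(F)c(F)c(F)c1F)[C:1](Cl)=[C:2]=O.[C-:5]#[O+:7]`?

Start with the phenoxy reaction. C5 leaves the ring with O7 as carbon monoxide: N4-C5 breaks and C5-C2 breaks in the same step. N4-C3 rises to a double bond, C1-C3 drops to a single bond, C5-O7 rises to a triple bond, and C2-C1 gains double-bond character. The pentafluorophenyl reaction breaks the same two bonds. The one change is the group on C3, bound through its oxygen in the phenoxy member and through a ring carbon in the pentafluorophenyl member. C3 itself gains and loses no bond as drawn. It sits next to N4, an atom that loses a bond.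

Four questions are open. What happens to the barrier? What happens at the transition state to N4-C5, the breaking bond on the atom next to C3? What happens there to C5-C2, one atom further off? Where does each step end?

Barriers are counted from the reactant at its lowest located minimum; unless something else is named they are given in electronic energy, in the gas phase, at ωB97M-V/def2-TZVP//B3LYP-D3(BJ)/def2-SVP. On that footing, from the pentafluorophenyl member to the phenoxy member the barrier in electronic energy above the reactant at its lowest located minimum at ωB97M-V/def2-TZVP//B3LYP-D3(BJ)/def2-SVP in the gas phase goes down by 1.3 kcal/mol, from 45.6 kcal/mol to 44.3 kcal/mol.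

Now the two transition states. By bond order is meant the Wiberg bond order in the IAO basis, at B3LYP-D3(BJ)/def2-SVP. Take N4-C5 in each member, then C5-C2: how long is each bond, and what share of its change in bond order has it made? The two members are about the same in the N4-C5 distance, the C5-C2 distance, the share of its change in bond order that N4-C5 has made and the share of its change in bond order that C5-C2 has made, all at the transition state. Where does each transition state stand on the path? The transition state is late in both members.

The phenoxy step ends in `C/N=C(\Oc1ccccc1)C(Cl)=C=O` and `[C-]#[O+]`, the pentafluorophenyl step in `C/N=C(/C(Cl)=C=O)c1c(F)c(F)c(F)c(F)c1F` and carbon monoxide. For the energy of these two ends, the reaction energy in electronic energy between the separate, relaxed molecules of the two sides at ωB97M-V/def2-TZVP//B3LYP-D3(BJ)/def2-SVP in the gas phase for the pentafluorophenyl member, 33.5 kcal/mol, and that for the phenoxy member, 32.5 kcal/mol, are about the same.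

A second look at the two barriers closes the answer: the barrier in electronic energy above the reactant at its lowest located minimum at B3LYP-D3(BJ)/def2-SVP in the gas phase for the pentafluorophenyl member, 48.2 kcal/mol, is higher than that for the phenoxy member, 46.6 kcal/mol.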